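Start at the reactant end of the path, with every bond still as drawn on the left: `[CH3:3][OH:4].C[C:7](C)=[N:1]c1cccc(Cl)c1>>[CH2:3]=[O:4].C[CH:7](C)[NH:1]c1cccc(Cl)c1`. As drawn, from left to right, this step is an uncatalysed transfer of two hydrogens from an alcohol to an imine.

Left side, one molecule at a time. The alcohol is methanol, `[CH3:3][OH:4]`: a single carbon, C3, bonded to three hydrogens and to O4, and O4 carries one hydrogen. Two of these hydrogens move, H3 on C3 and H4 on O4. The other two hydrogens on C3 stay where they are. C3 bears hydrogens and O4 and nothing else, with no alkyl group on it.

The imine is `C[C:7](C)=[N:1]c1cccc(Cl)c1`. Its double bond runs between C7 and N1. C7 carries two methyl groups and has no hydrogen as drawn. N1 carries a phenyl ring and has no hydrogen as drawn either. That ring holds a chlorine meta to N1.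

Now the bookkeeping of the bonds. Two bonds form, H3-C7 and H4-N1. Two bonds break, H3-C3 and O4-H4. H3 crosses from C3 to C7, and H4 crosses from O4 to N1: one hydrogen goes from carbon to carbon, the other from oxygen to nitrogen. C3-O4 rises to a double bond. C7-N1 drops to a single bond. C3 stays bonded to O4 and C7 stays bonded to N1, and on the right no bond joins the two molecules.

Right side. One product is formaldehyde, `[CH2:3]=[O:4]`, which is C3 with its two remaining hydrogens, double-bonded to O4. The other is the secondary amine `C[CH:7](C)[NH:1]c1cccc(Cl)c1`. C7 now carries the former H3, its two methyl groups and N1, which makes an isopropyl group on nitrogen. N1 carries the former H4, that isopropyl group and the chlorophenyl ring. The methyl groups and the ring with its chlorine appear on neither list of changing bonds, and they come through as drawn.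

All of this belongs to the same step, with one saddle point between the two ends. The four bonds to keep an eye on along the path are H3-C7, H4-N1, H3-C3 and O4-H4.

Counted from the complex of the two partners, the energies are electronic, at B3LYP-D3(BJ)/def2-SVP in the gas phase; how far a bond has come is measured by the share made of its change in Wiberg bond order from end to end of the path. 31.7 kcal/mol up to the saddle point, +1.3 kcal/mol from end to end of the path. The saddle point in numbers: H3-C7 1.52 Å (bond order 0.32), H4-N1 1.11 Å (bond order 0.66), H3-C3 1.27 Å (bond order 0.60) and O4-H4 1.46 Å (bond order 0.23). There the four forming and breaking bonds have come 54% of their way on the mean; in its class, 76 steps computed alike, the median is 52% and eight of ten lie between 49% and 56%: this step lies inside that span. Cut in two at their median reaction energy, +3.8 kcal/mol, these steps part so: the less uphill half has its saddle points at a median of 50%, the other half at 54%: in this class the bonds have come less far at the saddle points of the less uphill steps; this step is of the less uphill half. Three classes computed alike, in the order of their median reaction energies, each with that median and with the median of how far the bonds have come at its saddle points: 95 steps of the kind a 1,5-electrocyclisation of a C-vinyl azomethine ylide: -40.9 kcal/mol, 31%; 617 steps of the kind a hetero-Diels-Alder reaction of a diene with a heterodienophile: -15.4 kcal/mol, 43%; this step's own class, 76 steps: +3.8 kcal/mol, 52%. Eight of ten or more of the steps of this step's class keep within 4 points of its median; allow for as much on a next step of the class; less far the less uphill that next step is.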